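`Fc1c(F)c(F)c([C:6]#[N+:9][CH2-:8])c(F)c1F.CCC[C:5]#[N:1]`

The one position that varies in this series is the group on C6, and four groups are tried there: pentafluorophenyl, 4-bromophenyl, isobutyl and isopropyl. Everything else stays the same from member to member, and the reaction can be read from the pentafluorophenyl member, `Fc1c(F)c(F)c([C:6]#[N+:9][CH2-:8])c(F)c1F.CCC[C:5]#[N:1]>>CCC[C:5]1=[N:1][CH2:8][N:9]=[C:6]1c1c(F)c(F)c(F)c(F)c1F`. One reactant carries the varied group, here `[CH2-:8][N+:9]#[C:6]c1c(F)c(F)c(F)c(F)c1F`; the other is the nitrile `CCC[C:5]#[N:1]`, whose propyl chain on C5 is common to all four members. In the varied reactant, C6, N9 and C8 make a chain of three atoms, with a formal positive charge on N9 and a formal negative charge on the methylene end C8. The nitrile offers two atoms, C5 and N1.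

Two bonds form in every member: C6-C5 and C8-N1. No bond breaks as drawn. C5-N1 is drawn triple in the nitrile and double in the product, and C6-N9 likewise goes from triple to double. The product `CCCC1=NCN=C1c1c(F)c(F)c(F)c(F)c1F` contains a ring of five atoms, two of them nitrogen, with the methylene carbon between the two nitrogens. The propyl chain and the varied group end up on neighbouring ring carbons.

The varied group stands directly on C6, an atom of the new bond C6-C5, and it lies two bonds from N9 and three from C8. As drawn, the members fall into two pairs by what is attached to C6. In the first pair, C6 carries a benzene ring. The pentafluorophenyl ring has fluorine at all five remaining ring positions, including both positions beside the point of attachment, whereas in `[CH2-:8][N+:9]#[C:6]c1ccc(Br)cc1` a single bromine stands across the ring from that point. In the second pair, C6 carries an open alkyl group. In `[CH2-:8][N+:9]#[C:6]CC(C)C` the isobutyl group reaches C6 through a methylene carbon, with its branch one carbon further out, and in `[CH2-:8][N+:9]#[C:6]C(C)C` the isopropyl group is joined to C6 through the branching carbon itself.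

These structures leave several questions open. How high is the barrier for each group on C6? Do the two pairs drawn above reappear among the barriers? Which other quantity changes from member to member along with the barrier: the reaction energy, the length of a new bond at the transition state, or the progress of that bond?

Unless the sentence names something else, read every energy as electronic energy at ωB97M-V/def2-TZVP on geometries from B3LYP-D3(BJ)/def2-SVP in the gas phase and every barrier as measured from the separated molecules. The calculation places the four members in rising order of the barrier in electronic energy above the separated molecules at ωB97M-V/def2-TZVP//B3LYP-D3(BJ)/def2-SVP in the gas phase: the pentafluorophenyl member, 7.9 kcal/mol, and the isopropyl member, 8.3 kcal/mol, and the 4-bromophenyl member, 8.7 kcal/mol, and the isobutyl member, 8.9 kcal/mol, about the same. The series as a whole spans a range of 1.1 kcal/mol between the lowest and the highest value of the barrier in electronic energy above the separated molecules at ωB97M-V/def2-TZVP//B3LYP-D3(BJ)/def2-SVP in the gas phase in the series.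

The reaction energy comes next. Each member joins two reactants into one ring compound of its own, such as `CCCC1=NCN=C1C(C)C` for the isopropyl group. For this ring formation the members stand in rising order of the reaction energy in electronic energy between the separate, relaxed molecules of the two sides at ωB97M-V/def2-TZVP//B3LYP-D3(BJ)/def2-SVP in the gas phase: the isopropyl member, -64.3 kcal/mol, and the isobutyl member, -64.2 kcal/mol, about the same; the pentafluorophenyl member, -62.8 kcal/mol, and the 4-bromophenyl member, -62.1 kcal/mol, about the same.

What do the new bonds look like at the saddle point? Each member offers two distances there, one for each bond that forms. Starting with the bond at C6, the optimised structures stand in rising order of the length of C6-C5 at the transition state: the isobutyl member, 2.23 Å, and the isopropyl member, 2.23 Å, about the same; the 4-bromophenyl member, 2.28 Å, and the pentafluorophenyl member, 2.29 Å, about the same. For the bond at C8, they stand in rising order of the length of C8-N1 at the transition state: the pentafluorophenyl member, 2.27 Å; the 4-bromophenyl member, 2.32 Å; the isopropyl member, 2.42 Å, and the isobutyl member, 2.43 Å, about the same.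

A distance leaves open how much of each bond already exists, and bond orders address that question; the bond orders are of Wiberg's kind, in the IAO basis, at B3LYP-D3(BJ)/def2-SVP. Where on the path does the saddle point lie? The transition state is early in all four members. How far has each new bond come, then, in the two pairs? Among the alkyl groups, C6-C5 has covered 28% of the way to its product bond order at the transition state of the isopropyl member, and C8-N1 has covered 20% of the way to its product bond order. In the neighbouring alkyl case, C6-C5 has covered 28% of the way to its product bond order at the transition state of the isobutyl member, and C8-N1 has covered 21% of the way to its product bond order. Turning to the groups with a benzene ring, C6-C5 has covered 27% of the way to its product bond order at the transition state of the 4-bromophenyl member, and C8-N1 has covered 22% of the way to its product bond order. With fluorine at every free ring position, C6-C5 has covered 26% of the way to its product bond order at the transition state of the pentafluorophenyl member, and C8-N1 has covered 23% of the way to its product bond order. At the transition state of the pentafluorophenyl member, C6-C5 and C8-N1 are about equally far along.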